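We begin with what the forecaster could see: the structures of the reactants and the product, the bonds that change, the level and the medium. It could see no number of the calculation. On the board we write the reaction as drawn: `c1cc(ccc1)C(=O)c1nc2n(c1)c(CC)c(c(n2)OC)C[CH:5]=[CH2:3].c1c(ccc([C:9]#[N+:8][O-:4])c1)F>>C(=O)(c1ccccc1)c1cn2c(n1)nc(OC)c(c2CC)C[C@H:5]1[O:4][N:8]=[C:9](c2ccc(F)cc2)[CH2:3]1`.

The reaction is a cycloaddition of a nitrile oxide to a terminal alkene.

Let us read the drawing slowly. The substrate carries a short side chain that ends in an alkene. C3 is the terminal carbon of that alkene, and C5 is its internal carbon, which bears the methylene group joined to the fused ring. In the fluorophenyl nitrile oxide, C9 carries the aryl ring and is joined to N8, and N8 is joined to O4. Between the two sides, C3-C9 forms and C5-O4 forms, C3-C5 turns into a single bond, and the C9-N8 triple bond turns into a double bond. In the product, a five-membered ring is attached to that methylene group.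

What can a chemist with only this drawing say about the barrier and about the two new bonds at the saddle point? The forecaster reasoned that the methylene group would insulate the alkene from the heteroaromatic ring. It reasoned that the fluorine would change the reactivity only slightly. It judged the main cost to be the bending of the dipole at C9 and N8 and the distortion of the alkene. The forecaster expected early orbital overlap and the formation of the ring to repay part of that cost. It expected dispersion contact between the substrate and the aryl ring of the dipole to lower the barrier. From these costs and gains the forecaster inferred a value for the barrier. The forecaster reasoned that carbon-carbon bond formation at the open terminus should be further on. It expected C5-O4 to be the longer contact because oxygen would attack the substituted carbon.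

Now we turn to the calculation.

Behind both geometries and energies stands OrbMol v2 (a neural network potential). The potential imitates ωB97M-V in def2-TZVPD. Energies and geometries both include a correction from a small network taught on related steps at the potential's target DFT level. Values are gas-phase electronic energy, measured from the isolated molecules.

The climb comes out as an 11.5 kcal/mol barrier. The blind guess of 9.0 kcal/mol for the barrier turned out 2.5 kcal/mol too low. The step as a whole comes with a reaction energy of -53.0 kcal/mol, between the isolated, relaxed molecules of both sides. One initial conformer underlies the barrier.

Next we look inside the saddle point, and for that we need one convention. The charges and the Wiberg bond orders were taken from GFN2-xTB. The two new contacts show a bond order of 0.26 for C3-C9 at the saddle point and a bond order of 0.18 for C5-O4. The saddle point also shows a bond order of 1.70 for C3-C5, a bond order of 2.06 for C9-N8 and a bond order of 1.38 for N8-O4.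

Then come the lengths, with the product as our yardstick. The product has C3-C9 at 1.51 Å at the path's end and C5-O4 at 1.44 Å at the end of the path. The optimised saddle point has C3-C9 of length 2.20 Å. The forecast of 2.25 Å for C3-C9 proved 0.05 Å too long. For the carbon-oxygen contact, we write down C5-O4 at 2.28 Å in the transition state. The forecast of 2.42 Å for C5-O4 came out 0.14 Å too long.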